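`C[C:9]#[N+:1][CH2-:5].C/[N:8]=[CH:7]/CC(F)(F)F`

Look for C9-C7 and C5-N8, the two bonds that have to be made, in the reaction as drawn: `C[C:9]#[N+:1][CH2-:5].C/[N:8]=[CH:7]/CC(F)(F)F>>C[C:9]1=[N:1][CH2:5][N:8](C)[C@@H:7]1CC(F)(F)F`. And the bonds to be broken? The drawing marks none that comes apart, and C7-N8 drops to a single bond. Two molecules go in and one comes out. The step drawn here, read from left to right, is a 1,3-dipolar cycloaddition of a nitrile ylide to an imine.

What are the two molecules? On the left you have the nitrile ylide `[CH2-:5][N+:1]#[C:9]C`. Follow its chain atom by atom. A methyl group stands on C9, and C9 is tied to N1 by a triple bond as drawn. N1 carries the formal plus charge. A single bond joins N1 to C5, a methylene end with the formal minus charge. The two formal charges cancel, and the molecule is neutral overall.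

Beside it stands the imine `C/[N:8]=[CH:7]/CC(F)(F)F`, whose double bond runs between C7 and N8. N8 bears a methyl group. C7 bears one hydrogen and a trifluoroethyl group: a methylene carbon attached to C7, then a trifluoromethyl group on that methylene. All three fluorine atoms stand on the carbon two bonds away from C7.

Which end goes to which? C9, the carbon with the methyl group, pairs with C7, and C9-C7 forms. C5, the methylene end, pairs with N8, and C5-N8 forms. Both new bonds belong to the same step.

What happens to the ylide's own bonds in the drawing? C5 and N1 are joined by a single bond on both sides of the arrow, while C9 and N1 go from a triple bond to a double bond. The product is drawn with no formal charges at all.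

And what does that product look like? It is a five-membered ring of three carbons and two nitrogens, with one carbon-nitrogen double bond. Walk round it: C9, N1, C5, N8, C7, and back to C9. Now you can list what each atom of the new bonds carries. C9 keeps its methyl group, N8 keeps its methyl group, C5 keeps its two hydrogens and now stands between the two nitrogens, and C7 keeps its hydrogen and its trifluoroethyl group. C7 is a stereocentre in the product, drawn with one configuration.

How far a bond has come means the share that it has made of its change in Wiberg bond order between the path's two ends; energies are electronic, at B3LYP-D3(BJ)/def2-SVP, in the gas phase, counted from the complex of the two partners. The barrier comes to 10.0 kcal/mol, the reaction energy to -55.7 kcal/mol. At the saddle point C9-C7 measures 2.31 Å (bond order 0.28) and C5-N8 measures 2.38 Å (bond order 0.23). At the saddle point the two forming bonds have come 26% of their way on the mean; its class, 31 steps computed alike, has a median of 26%, with eight of ten from 25% to 27%: this step lies at that median. Halved at the median of their reaction energies, -57.1 kcal/mol, these steps show a median of 26% at the saddle points of the more downhill half and of 27% in the other half: within a point of each other: in this class the two halves do not part; this step is of the less downhill half. Three classes computed alike, in the order of their median reaction energies, each with that median and with the median of how far the bonds have come at its saddle points: this step's own class, 31 steps: -57.1 kcal/mol, 26%; 675 steps of the kind a 1,3-dipolar cycloaddition of a diazo compound to an alkene: -23.3 kcal/mol, 34%; 208 steps of the kind an ester pyrolysis (syn elimination of an acid from a carboxylic or carbonic ester): +8.8 kcal/mol, 53%. Within one point of the median of this step's class: there lie eight of ten or more of its steps, and so much a next step of the class has to allow for. B3LYP-D3(BJ)/def2-SVP puts this step's reaction energy too high: on the same geometries ωB97M-V/def2-TZVP gives -62.9 kcal/mol. At ωB97M-V/def2-TZVP the median reaction energy for this step's class would be about -64 kcal/mol in place of -57.1 kcal/mol. At ωB97M-V/def2-TZVP the median reaction energy for the 1,3-dipolar cycloaddition of a diazo compound to an alkene would be about -31 kcal/mol in place of -23.3 kcal/mol.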